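Which groups sit on or next to the reacting atoms in `Fc1ccc([C:9]#[N+:4][CH-:8][C:5]2=[C:1]([CH3:3])CCC2)cc1>>Fc1ccc(/[CH:9]=[N:4]/[CH:8]=[C:5]2/CCC[C:1]2=[CH2:3])cc1`? C9 bears a phenyl ring with fluorine at its para position, and a triple bond joins C9 to N4, which carries the positive charge as drawn. C8, with one hydrogen and the negative charge, links N4 to C5. C5 and C1 are the two doubly bonded carbons of a five-membered ring, and C1 bears the methyl carbon C3, one of whose hydrogens is H3.

As drawn, from left to right, this step is a [1,6] shift of hydrogen from a methyl group, cis to the dipole on the far carbon of the vinyl group, to the nitrile carbon of a C-vinyl nitrile ylide, giving a 2-azatriene.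

What links the carbon that gives up H3 to the carbon that receives it? A chain of six atoms runs through C3, C1, C5, C8, N4 and C9. C3 bears three hydrogens and C9 bears none.

Which bonds change along that chain? H3-C9 forms and H3-C3 breaks, in the same step. C3-C1 rises to a double bond, C5-C8 rises to a double bond, and C1-C5 drops to a single bond.

What is new in the product, `[CH2:3]=[C:1]1CCC/[C:5]1=[CH:8]/[N:4]=[CH:9]/c1ccc(F)cc1`? C9 now bears the former H3 beside its fluorophenyl ring, and a double bond joins C9 to N4, which is neutral as drawn. C8 is neutral too, and doubly bonded to the ring carbon C5. C1 carries C3 as an exocyclic methylene end.

Harmonic frequencies, geometries and energies all come from B3LYP-D3(BJ)/def2-SVP, gas phase; both barriers are heights above the reactant at its lowest located minimum; throughout this class one molecule passes through the saddle point. The energy that vibrations keep at absolute zero, the zero-point energy, differs between starting point and saddle point: that difference is added to the electronic barrier. On this step a correction of -2.2 kcal/mol links the electronic barrier, 14.7 kcal/mol, to the barrier with zero-point energy, 12.5 kcal/mol. The class is counted over 166 steps: their median correction is -2.2 kcal/mol, and four in five of them fall between -2.5 kcal/mol and -2.0 kcal/mol; the step told here lies inside that range. Taking 2.2 kcal/mol off the electronic barrier of each of these steps gave the one with zero-point energy to within 0.3 kcal/mol in at least four cases in five: the margin to keep. Applied here the rule yields 12.5 kcal/mol, the calculation 12.5 kcal/mol; that leaves 0.0 kcal/mol, which is inside the margin.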